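Student: When people quote "the barrier" of this step, which number do they mean?

Tutor: Start from the bonds, in the reaction as drawn: `C[N:4]1[CH2:3][C@:6](C)(c2cccc(C(F)(F)F)c2)[C:8]1=O>>C[N:4]=[C:8]=O.C[C:6](c1cccc(C(F)(F)F)c1)=[CH2:3]`. C6-C8 breaks and C3-N4 breaks. C6-C3 rises to a double bond, and N4-C8 rises to a double bond. The reactant holds a four-membered ring with one nitrogen in it. N4 and C8 leave as one fragment, with the methyl group on N4 and the oxygen on C8. C3 and C6 leave as the other fragment, and C6 keeps its methyl group and its aryl ring, which bears the trifluoromethyl group. As drawn, from left to right, this step is a [2+2] cycloreversion of a beta-lactam to an alkene and an isocyanate.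

One saddle point lies between these two ends, and it can be quoted as several different numbers, all of them correct. Which kind of energy is being quoted? From which minimum is it counted? How far apart do the numbers lie?

To fix the terms, here the level is ωB97M-V/def2-TZVP//B3LYP-D3(BJ)/def2-SVP in the gas phase, energies are told in electronic energy and a barrier is measured from the reactant at its lowest located minimum, save where something else is named. On that footing the step has a 59.6 kcal/mol barrier at ωB97M-V/def2-TZVP//B3LYP-D3(BJ)/def2-SVP in the gas phase, in electronic energy, above the reactant at its lowest located minimum.

Now walk through the kinds of energy, one at a time. Zero-point energy comes in next, and the step has a 56.7 kcal/mol barrier at ωB97M-V/def2-TZVP//B3LYP-D3(BJ)/def2-SVP in the gas phase, in electronic energy with zero-point energy, above the reactant at its lowest located minimum. Enthalpy is the following kind, and here the calculation arrives at a 57.0 kcal/mol barrier at ωB97M-V/def2-TZVP//B3LYP-D3(BJ)/def2-SVP in the gas phase, in enthalpy, above the reactant at its lowest located minimum. Free energy in its harmonic form comes with a 55.8 kcal/mol barrier at ωB97M-V/def2-TZVP//B3LYP-D3(BJ)/def2-SVP in the gas phase, in free energy (harmonic, 1 atm), above the reactant at its lowest located minimum. With the low modes treated after Grimme, the step has a 56.4 kcal/mol barrier at ωB97M-V/def2-TZVP//B3LYP-D3(BJ)/def2-SVP in the gas phase, in free energy (low modes after Grimme, 1 atm), above the reactant at its lowest located minimum.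

The standard state of a free energy is the reference concentration or pressure to which every species is referred. With the other standard state, the harmonic form comes to a 55.8 kcal/mol barrier at ωB97M-V/def2-TZVP//B3LYP-D3(BJ)/def2-SVP in the gas phase, in free energy (harmonic, 1 M), above the reactant at its lowest located minimum. The low-mode treatment with that standard state comes to a 56.4 kcal/mol barrier at ωB97M-V/def2-TZVP//B3LYP-D3(BJ)/def2-SVP in the gas phase, in free energy (low modes after Grimme, 1 M), above the reactant at its lowest located minimum.

From where is the count made? Every barrier so far starts at the reactant's lowest minimum. The reactant end of the path is a minimum of its own, and that starting point gives a 58.2 kcal/mol barrier at ωB97M-V/def2-TZVP//B3LYP-D3(BJ)/def2-SVP in the gas phase, in electronic energy, above the minimum at the reactant end of the path.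

Where does the step lead? It shows a 6.2 kcal/mol reaction energy at B3LYP-D3(BJ)/def2-SVP in the gas phase, in electronic energy, between the minima at the two ends of the path. It also shows a 9.9 kcal/mol reaction energy at ωB97M-V/def2-TZVP//B3LYP-D3(BJ)/def2-SVP in the gas phase, in electronic energy, between the minima at the two ends of the path.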